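Bonds to make in `Cl[C:2]([CH:7]=[CH2:1])=[CH2:4].c1cc(C[CH:3]=[O:8])ccn1>>Cl[C:2]1=[CH:7][CH2:1][C@@H:3](Cc2ccncc2)[O:8][CH2:4]1`: C1-C3 and C4-O8, two new bonds that tie both ends of the carbon chain C1, C7, C2, C4 to the two atoms of the aldehyde group. Nothing is broken outright; what happens to the other bonds is a change of order. In `[CH2:1]=[CH:7][C:2](=[CH2:4])Cl`, C1-C7 and C2-C4 are drawn double, C7-C2 is drawn single, and chlorine is bonded to C2. In `[O:8]=[CH:3]Cc1ccncc1`, C3-O8 is the double bond of the aldehyde group, and C3 is joined through a methylene to a pyridine ring. Reading across the arrow, C1-C7 drops to a single bond, C2-C4 drops to a single bond, C3-O8 drops to a single bond, and C7-C2 rises to a double bond. The product `Cl[C:2]1=[CH:7][CH2:1][C@@H:3](Cc2ccncc2)[O:8][CH2:4]1` has a six-membered ring running C1, C3, O8, C4, C2, C7, with chlorine still on C2.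

The step drawn here, read from left to right, is a hetero-Diels-Alder reaction of a diene with a heterodienophile.

The saddle point and the minima on both sides were optimised at B3LYP-D3(BJ)/def2-SVP in the gas phase. At the saddle point the reacting atoms form a ring of six atoms, and the shape is endo. Every other level here is a single point on those structures. Note to self: a barrier is always a barrier at some level. How high is this one, level by level? And how far does each single point stand from the level of the geometry?

Unless something else is named, barriers are counted from the separated molecules and given in electronic energy, in the gas phase, at B3LYP-D3(BJ)/def2-SVP. To start with the geometry's own level, the step has a 17.8 kcal/mol barrier at B3LYP-D3(BJ)/def2-SVP in the gas phase, in electronic energy, above the separated molecules. Same functional, other basis set: this single point gives a 17.2 kcal/mol barrier at B3LYP-D3(BJ)/6-31G(d)//B3LYP-D3(BJ)/def2-SVP in the gas phase, in electronic energy, above the separated molecules. The next single point comes out as a 20.0 kcal/mol barrier at PBE0-D3(BJ)/def2-TZVP//B3LYP-D3(BJ)/def2-SVP in the gas phase, in electronic energy, above the separated molecules. The third gives a 25.0 kcal/mol barrier at M06-2X/def2-TZVP//B3LYP-D3(BJ)/def2-SVP in the gas phase, in electronic energy, above the separated molecules. The fourth gives a 24.8 kcal/mol barrier at ωB97M-V/def2-TZVP//B3LYP-D3(BJ)/def2-SVP in the gas phase, in electronic energy, above the separated molecules.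

Now the reaction energies, in the same order of levels. The level of the geometry has a -28.8 kcal/mol reaction energy at B3LYP-D3(BJ)/def2-SVP in the gas phase, in electronic energy, between the separate, relaxed molecules of the two sides. The basis set swap gives a -29.8 kcal/mol reaction energy at B3LYP-D3(BJ)/6-31G(d)//B3LYP-D3(BJ)/def2-SVP in the gas phase, in electronic energy, between the separate, relaxed molecules of the two sides. The next single point comes out as a -33.2 kcal/mol reaction energy at PBE0-D3(BJ)/def2-TZVP//B3LYP-D3(BJ)/def2-SVP in the gas phase, in electronic energy, between the separate, relaxed molecules of the two sides. The third gives a -30.4 kcal/mol reaction energy at M06-2X/def2-TZVP//B3LYP-D3(BJ)/def2-SVP in the gas phase, in electronic energy, between the separate, relaxed molecules of the two sides. The fourth gives a -29.9 kcal/mol reaction energy at ωB97M-V/def2-TZVP//B3LYP-D3(BJ)/def2-SVP in the gas phase, in electronic energy, between the separate, relaxed molecules of the two sides.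

Finally the shifts of the barrier against the geometry's own level, again in that order. For the basis set swap, going from B3LYP-D3(BJ)/def2-SVP to B3LYP-D3(BJ)/6-31G(d)//B3LYP-D3(BJ)/def2-SVP, in electronic energy in the gas phase, moves the barrier, counted from the separated molecules, by 0.6 kcal/mol: the two values count as about the same. For the next single point, going from B3LYP-D3(BJ)/def2-SVP to PBE0-D3(BJ)/def2-TZVP//B3LYP-D3(BJ)/def2-SVP, in electronic energy in the gas phase, raises the barrier, counted from the separated molecules, by 2.2 kcal/mol. For the third, going from B3LYP-D3(BJ)/def2-SVP to M06-2X/def2-TZVP//B3LYP-D3(BJ)/def2-SVP, in electronic energy in the gas phase, raises the barrier, counted from the separated molecules, by 7.2 kcal/mol. And for the fourth, going from B3LYP-D3(BJ)/def2-SVP to ωB97M-V/def2-TZVP//B3LYP-D3(BJ)/def2-SVP, in electronic energy in the gas phase, raises the barrier, counted from the separated molecules, by 7.0 kcal/mol.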